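`C[S@@H+:9][Si-:5](c1cc(F)cc(F)c1)c1cc(F)cc(F)c1`

The bonds to make and break are Si5-H9 and S9-H9, in `C[S@@H+:9][Si-:5](c1cc(F)cc(F)c1)c1cc(F)cc(F)c1>>C[S:9][SiH:5](c1cc(F)cc(F)c1)c1cc(F)cc(F)c1`. As drawn, from left to right, this step is a shift of a hydrogen from sulfur to silicon in the Lewis adduct of a silylene with a single thiol molecule, the second half of the insertion into the S-H bond, computed in the gas phase. Notes to self, reading the left side. There is one molecule here, neutral overall while carrying two formal charges: plus on S9, minus on Si5. S9 has three neighbours: the methyl carbon, H9 and Si5. It is drawn with a defined stereo configuration. Si5 also has three neighbours: S9 and one ring carbon from each of two aryl groups. Si5 holds no hydrogen yet. The two aryl groups are identical: each is a phenyl ring with two fluorines, both meta to the carbon bonded to silicon. That is four fluorines in the molecule. Three atoms take part in the change: H9, its present partner S9, and its new partner Si5. S9 and Si5 are bonded to each other from the start, and H9 has to pass from one end of that link to the other. S9-H9 breaks. Si5-H9 forms. What is new on the right is that Si5-H9 bond: Si5 now bears four substituents, namely the former H9, S9 and the two aryl groups, while S9 bears two, the methyl group and Si5. Both formal charges are gone, and so is the stereo mark on S9. In the steps of this class one molecule passes through the saddle point; either barrier is a height above the reactant at its lowest located minimum; energies, harmonic frequencies and geometries are from B3LYP-D3(BJ)/def2-SVP, the gas ideal, 1 atm, 298.15 K. A Gibbs free energy of activation adds to the electronic barrier the changes in zero-point energy, thermal enthalpy and, times minus the temperature, entropy. This step shows 14.3 kcal/mol as electronic barrier and 12.6 kcal/mol in free energy, hence a correction of -1.7 kcal/mol. The class is counted over 141 steps: their median correction is -2.2 kcal/mol, and four in five of them fall between -2.8 kcal/mol and -1.7 kcal/mol; the step told here lies at the upper end of that range. An estimate for a further step of the class: its electronic barrier with 2.2 kcal/mol taken off, give or take 0.6 kcal/mol; at least four counted steps in five bear that out. The rule's answer for this step is 12.1 kcal/mol, the calculated barrier 12.6 kcal/mol; they part by 0.5 kcal/mol: inside the margin.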